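Reactant end of the path: two separate molecules with no bond between them, and the drawn step runs `Fc1c(F)c(F)c([N:6]=[N+:1]=[N-:2])c(F)c1F.CCN(C)[C:5]#[N:7]>>CCN(C)[c:5]1[n:6](-c2c(F)c(F)c(F)c(F)c2F)[n:1][n:2][n:7]1`.

On the left stands an azide chain, N6, N1, N2, with N6 bonded to a benzene ring that carries five fluorines. N1 has the formal plus charge and N2 the formal minus charge. The other molecule has a cyano group, C5 triple-bonded to N7, and C5 also bears a nitrogen with one ethyl and one methyl group. The step drawn here, read from left to right, is a 1,3-dipolar cycloaddition of an organic azide to a cyano group.

Two bonds must form: N6-C5 and N2-N7. The ends of the azide chain, N6 and N2, are the atoms that take up the new bonds. On the right of the drawing, C5, N6, N1, N2 and N7 make up a five-membered ring; the fluorinated benzene ring stays on N6 and the amine nitrogen stays on C5. C5 lies between N6 and N7 in that ring, and N2 lies between N1 and N7.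

For later me: the bond orders are of Wiberg's kind, in the IAO basis. Also, unless something else is named, an energy here is an electronic energy at B3LYP-D3(BJ)/def2-SVP in the gas phase and a barrier is counted from the complex of the two partners.

In the calculation, the path runs in one stage. Look at the pairs N6 and C5, N2 and N7: 24% into the stretch of the path in which the bonds change, the electronic energy at B3LYP-D3(BJ)/def2-SVP in the gas phase stands at 27.9 kcal/mol above the complex of the two partners; N6-C5 is 2.30 Å long (bond order 0.14), N2-N7 is 2.04 Å long (0.28).

Where does the transition state lie? In the computed path, the transition state lies at 42% of the stretch of the path in which the bonds change. Is that transition state early or late? At the transition state the two forming bonds stand, on average, at 33% of their change in bond order; under 40% counts as early and over 60% as late, so it is early; the per cent of the stretch measures something else, the place on the way. How high does it stand? The climb comes out as a 31.3 kcal/mol barrier above the complex of the two partners, in electronic energy at B3LYP-D3(BJ)/def2-SVP in the gas phase. Beside it stands a 33.9 kcal/mol barrier above the complex of the two partners, in electronic energy at ωB97M-V/def2-TZVP//B3LYP-D3(BJ)/def2-SVP in the gas phase.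

Which of the two forming bonds, N6-C5 or N2-N7, has come further at the transition state? At the transition state, N6-C5 is less advanced than N2-N7. Do the two change together or one after the other over the whole stretch? Along the path N6-C5 lags behind N2-N7. At which points of the stretch does each one reach its midpoint? N2-N7 is half changed at 47% of the stretch of the path in which the bonds change, and N6-C5 is half changed at 68% of that stretch.

Now N6-C5 and N2-N7 once more, on the other side of the transition state: 99% into the stretch of the path in which the bonds change, the electronic energy at B3LYP-D3(BJ)/def2-SVP in the gas phase stands at 1.8 kcal/mol below the complex of the two partners; N6-C5 is 1.47 Å long (bond order 1.08), N2-N7 is 1.36 Å long (1.25).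

The path goes on beyond the point at 99% of that stretch: the energy there is still 18.0 kcal/mol above the minimum at the product end of the path. The calculation gives a reaction energy of -19.8 kcal/mol between the minima at the two ends of the path, in electronic energy at B3LYP-D3(BJ)/def2-SVP in the gas phase.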